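Which bonds change in this thiosulfinate, between which named atoms, and what does each molecule become? The reactant `C[S@:5](=[O:1])[S:9][CH2:2]c1ccc(F)cc1` bears a methyl group, O1 and S9 on S5, and S9 is joined to C2, a methylene carbon that carries the para-fluorophenyl group and H2. The step as drawn is `C[S@:5](=[O:1])[S:9][CH2:2]c1ccc(F)cc1>>C[S:5][OH:1].Fc1ccc([CH:2]=[S:9])cc1`. As drawn, from left to right, this step is a syn elimination of a thiosulfinate over five centres, giving a thiocarbonyl compound and a sulfenic acid. H2 passes from C2 to O1: the H2-C2 bond breaks and the H2-O1 bond forms. The S9-S5 bond breaks as well, which parts the reactant into two molecules. C2-S9 rises to a double bond, and S5-O1 drops to a single bond. At the saddle point the reacting atoms H2, O1, S5, S9 and C2 form a ring of five atoms. The molecule holding S5 is the sulfenic acid `C[S:5][OH:1]`, in which S5 carries the methyl group and O1, and O1 carries the former H2. The other molecule is `Fc1ccc([CH:2]=[S:9])cc1`, with C2 as the carbon of its thiocarbonyl group. S5 is drawn as a stereocentre in the reactant, and the sulfenic acid has none. Nothing was optimised in a solvent model: the gas-phase geometries are kept, and the energy in such a model is computed on them as they are; a barrier is counted from the reactant at its lowest located minimum; the barriers told here are electronic energies, all at B3LYP-D3(BJ)/def2-SVP. In the gas phase this step's barrier is 15.4 kcal/mol; in a conductor-like polarizable continuum model of acetonitrile it is 15.5 kcal/mol, and the shift is +0.1 kcal/mol. Across the 89 steps counted in this class, a median shift of +0.9 kcal/mol is found, and a span of +0.1 kcal/mol to +1.5 kcal/mol for eight of ten; this step, itself counted, lies at the lower edge of that span. When a further step of the class is taken up, add 0.9 kcal/mol to its barrier in the gas phase to estimate the one in the conductor-like model of acetonitrile, plus or minus 0.8 kcal/mol (so far does the span reach from its median); such a margin leaves the continuum model's own error aside; more than half of the median shift is margin here (0.8 kcal/mol of 0.9 kcal/mol): the direction carries to a further step, the size much less so. With this step's own numbers the rule reads 15.4 kcal/mol plus 0.9 kcal/mol, or 16.3 kcal/mol; in the conductor-like model of acetonitrile the calculation finds 15.5 kcal/mol, so that 0.8 kcal/mol lies between the two, inside the margin; had nothing been added, only 0.1 kcal/mol would lie between the two: this step is served better without the rule. A basis as small as def2-SVP describes oxidised sulfur poorly. With the geometries unchanged, a better level, ωB97M-V/def2-TZVP, gives this step a gas-phase barrier of 26.4 kcal/mol.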